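Question: how does the addition `C[C:6](=O)[OH:5].C[CH:9]=[CH2:2]>>C[C:6](=O)[CH2:2][C@H:9](C)[OH:5]` run along its path, where does its transition state lie, and how high is the barrier?

Start with what the drawn structures show. In `C[C:6](=O)[OH:5]` the carbon C6 carries a methyl group, a doubly bonded oxygen and the hydroxyl oxygen O5. In `C[CH:9]=[CH2:2]` the atom C2 is the unsubstituted methylene end of the double bond, and C9 carries a methyl group and one hydrogen. In the product `C[C:6](=O)[CH2:2][C@H:9](C)[OH:5]` the acetyl carbon C6 is attached to C2, and the hydroxyl oxygen O5 sits on C9. Two bonds form, C6-C2 and O5-C9. One bond, C6-O5, breaks. The bond C9-C2 drops to a single bond. The reacting atoms C6, C2, C9 and O5 form a ring of four atoms at the transition state.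

What would one expect from these structures alone? The forecaster reasoned that neither partner is set up to make such a four-centre exchange easy, and it reasoned that no proton shift or catalyst helps. The barrier was therefore expected to be very high. The forecaster pictured the electron flow starting at the alkene, so that C6-C2 would form first and C9 would take on positive character next to its methyl group. The hydroxyl oxygen, still attached to C6, should then capture C9, so that O5-C9 would change before C6-O5 lets go. The forecaster inferred that changes spread out in this way would give a path in two stages over one transition state. The forecaster also thought that the heavy atoms would be largely rearranged by then, so the transition state should be late.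

Now follow the path itself. Two conventions are needed: unless something else is named, an energy here is an electronic energy at B3LYP-D3(BJ)/def2-SVP in the gas phase, and a barrier is counted from the complex of the two partners, and bond orders are Wiberg bond orders in the IAO basis. Look at the reactant end, at the distances from C6 to C2 and from O5 to C9 and at the bond that still joins C6 and O5: at 2% of the stretch of the path in which the bonds change the electronic energy at B3LYP-D3(BJ)/def2-SVP in the gas phase is 22.2 kcal/mol above the complex of the two partners, with C6-C2 at 2.43 Å (bond order 0.05), O5-C9 at 2.41 Å (0.01), C6-O5 at 1.39 Å (0.96).

Where is the top? In the calculation the transition state comes at 48% of the stretch of the path in which the bonds change. There the climb amounts to a 55.8 kcal/mol barrier in electronic energy above the complex of the two partners at B3LYP-D3(BJ)/def2-SVP in the gas phase. A second level on the same geometry gives a 58.3 kcal/mol barrier in electronic energy above the complex of the two partners at ωB97M-V/def2-TZVP//B3LYP-D3(BJ)/def2-SVP in the gas phase. As to the height, the blind forecast of 60.0 kcal/mol for the barrier in electronic energy above the complex of the two partners at B3LYP-D3(BJ)/def2-SVP in the gas phase lies 4.2 kcal/mol over the calculated value. On the place of the saddle point, the blind forecast that the transition state would be late does not hold: judged by how far the bond changes have come, the transition state is central.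

How do the bonds stand relative to one another? C6-C2 is further along than O5-C9 at the transition state. For the two bonds at oxygen, O5-C9 reaches half of its change at 56% of the stretch of the path in which the bonds change, and C6-O5 reaches half of its change at 54% of that stretch. Concerning their sequence, the blind forecast that O5-C9 would change before C6-O5 along the path stays open: the calculation does not settle it. The forecast that the path would run in two stages does not hold: the path runs in one stage.

What remains is the product end, where the same three contacts are worth a look: at 98% of the stretch of the path in which the bonds change the electronic energy at B3LYP-D3(BJ)/def2-SVP in the gas phase is 10.1 kcal/mol above the complex of the two partners, with C6-C2 at 1.55 Å (bond order 0.93), O5-C9 at 1.46 Å (0.92), C6-O5 at 2.10 Å (0.10).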